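`C=[C:3]([C:2](N)=[O:4])[CH2:1]N`

Two bonds carry this step: C1-O4 forms and C1-C3 breaks. In the starting material `C=[C:3]([C:2](N)=[O:4])[CH2:1]N` the aminomethyl carbon C1 hangs on C3, the alkene carbon that also bears the amide carbon C2. In the product `C=[C:3]=[C:2](N)[O:4][CH2:1]N` the same methylene group is attached to the former carbonyl oxygen O4. As drawn, C2-C3 rises to a double bond and C2-O4 drops to a single bond, so C3 ends up as the middle carbon of an allene. The reacting atoms C1, C3, C2 and O4 form a ring of four atoms at the saddle point.

The saddle point and the minima on both sides of it were optimised at B3LYP-D3(BJ)/def2-SVP in the gas phase. Every other level is a single point on those structures. How high is the barrier for walking a carbon from C3 over to O4? How much does that number move when the level changes? What does the product cost against the starting material?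

A word on bookkeeping: energies are given in electronic energy at B3LYP-D3(BJ)/def2-SVP in the gas phase, unless something else is named, and a barrier is counted from the minimum at the reactant end of the path.

Now the climb. The level of the optimisation gives an 80.0 kcal/mol barrier in electronic energy above the minimum at the reactant end of the path at B3LYP-D3(BJ)/def2-SVP in the gas phase. With the dispersion term left off, the step has a 79.2 kcal/mol barrier in electronic energy above the minimum at the reactant end of the path at B3LYP/def2-SVP//B3LYP-D3(BJ)/def2-SVP in the gas phase. The third level in the set returns an 85.5 kcal/mol barrier in electronic energy above the minimum at the reactant end of the path at M06-2X/def2-TZVP//B3LYP-D3(BJ)/def2-SVP in the gas phase.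

Next, the two ends of the path. The allene product comes with a 44.0 kcal/mol reaction energy in electronic energy between the minima at the two ends of the path at B3LYP-D3(BJ)/def2-SVP in the gas phase. The second level finds a 42.9 kcal/mol reaction energy in electronic energy between the minima at the two ends of the path at B3LYP/def2-SVP//B3LYP-D3(BJ)/def2-SVP in the gas phase. The third has a 41.9 kcal/mol reaction energy in electronic energy between the minima at the two ends of the path at M06-2X/def2-TZVP//B3LYP-D3(BJ)/def2-SVP in the gas phase.

That leaves the shifts of the barrier against the level of the optimisation, in the same order. For this saddle point, going from B3LYP-D3(BJ)/def2-SVP to B3LYP/def2-SVP//B3LYP-D3(BJ)/def2-SVP, in electronic energy in the gas phase, moves the barrier, counted from the minimum at the reactant end of the path, by 0.8 kcal/mol, which counts as about the same. As for the other level, going from B3LYP-D3(BJ)/def2-SVP to M06-2X/def2-TZVP//B3LYP-D3(BJ)/def2-SVP, in electronic energy in the gas phase, raises the barrier, counted from the minimum at the reactant end of the path, by 5.4 kcal/mol.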